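Look at the reactant `CC(C)[C:6]([N:1](C)[CH2:4][CH:2]=[CH2:9])=[CH2:3]` and see what sits where. N1 carries three groups: a methyl group, the allyl chain that runs C4, C2, C9, and the vinylic carbon C6. C6 in turn bears an isopropyl group and is joined by a double bond to the methylene end C3. Follow the chain C3, C6, N1, C4, C2, C9 and you count six atoms with a double bond at each end. Now look at the product `CC(C)/[C:6](=[N:1]/C)[CH2:3][CH2:9][CH:2]=[CH2:4]`. What has to happen? C3-C9 forms and N1-C4 breaks. C6-N1 rises to a double bond while C3-C6 drops to a single bond. C4-C2 rises to a double bond while C2-C9 drops to a single bond. At the transition state the reacting atoms form a ring of six atoms, a chair.

What would you say with nothing but these drawings at hand? A forecaster who saw only the structures reasoned that the lone pair on nitrogen should feed electron density toward C3. The forecaster thought that this would help C3 reach C9 and would weaken the bond from nitrogen to the allyl carbon. It reasoned that a cyclic reorganisation of six atoms should pass a saddle point where both sigma bonds are partly present, and it expected neither event to run ahead of the other. So it expected the two bonds to change together, in one stage, with a central transition state. For the barrier, the forecaster argued that the nitrogen should make the climb easier than in an all-carbon chain, and it guessed a value on those grounds.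

Now we walk the path, and we need two conventions. For what follows, energies are given in electronic energy at B3LYP-D3(BJ)/def2-SVP in the gas phase, unless something else is named, and a barrier is counted from the minimum at the reactant end of the path. Also, by bond order is meant the Wiberg bond order in the IAO basis, by charge the IAO charge.

Start near the reactant end and keep your eye on the two sigma bonds, the one to be made and the one to be given up. 4% into the stretch of the path in which the bonds change, the electronic energy at B3LYP-D3(BJ)/def2-SVP in the gas phase stands at 14.2 kcal/mol above the minimum at the reactant end of the path; C3-C9 is 2.63 Å long (bond order 0.06), N1-C4 is 1.52 Å long (0.93).

Where is the top? In the calculation, the transition state lies at 49% of the stretch of the path in which the bonds change. On that placement, the blind forecast that the transition state would be central holds: judged by how far the bond changes have come, the transition state is central. How high is it? The path's own summit gives a barrier in electronic energy above the minimum at the reactant end of the path at B3LYP-D3(BJ)/def2-SVP in the gas phase that comes to 34.1 kcal/mol. A second energy on the same geometry yields a barrier in electronic energy above the minimum at the reactant end of the path at ωB97M-V/def2-TZVP//B3LYP-D3(BJ)/def2-SVP in the gas phase that comes to 38.4 kcal/mol. The blind forecast of 27.0 kcal/mol for the barrier in electronic energy above the minimum at the reactant end of the path at B3LYP-D3(BJ)/def2-SVP in the gas phase came out 7.1 kcal/mol too low.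

And the sequence of the two bonds? The calculation locates each midpoint: N1-C4 reaches half of its change at 48% of the stretch of the path in which the bonds change, and C3-C9 reaches half of its change at 55% of that stretch. The blind forecast that the two bonds would change together along the path has the numbers leaning against it: they put the breaking of N1-C4 ahead, though not by enough on every measure for a firm call.

Does the path pause anywhere between its ends? As to its shape, the forecast that the path would run in one stage holds: the path has a single stage.

Finally go to the product end and look at the same two atom pairs once again. 97% into the stretch of the path in which the bonds change, the electronic energy at B3LYP-D3(BJ)/def2-SVP in the gas phase stands at 9.4 kcal/mol above the minimum at the reactant end of the path; C3-C9 is 1.64 Å long (bond order 0.92), N1-C4 is 2.47 Å long (0.05).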